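Student: How high is the barrier for the step `c1ccc([C:5]#[N+:2][CH2-:6])cc1.Fc1c(F)c(F)c([C:1]#[CH:7])c(F)c1F>>Fc1c(F)c(F)c([C:1]2=[CH:7][C:5](c3ccccc3)=[N:2][CH2:6]2)c(F)c1F`, and what does its transition state look like?

Tutor: The forecaster thought that this nitrile ylide should be an electron-rich dipole with its highest filled orbital concentrated on the methylene end, C6, but probably mistook the end, since in such ylides that orbital is usually largest on the nitrile carbon, C5. On that probably mistaken view, it reasoned that the phenyl group on C5 should keep the nucleophilic character on C6. The forecaster expected the pentafluorophenyl group to pull electron density out of the triple bond and lower its empty orbital. The filled orbital of the dipole should then meet a well-matched acceptor, and the forecaster expected a low barrier from such a pairing. It reasoned that one end of the dipole would carry most of the interaction. The forecaster argued that C1 would best pass developing negative character into the fluorinated ring, but was mistaken to count this in favour of attack at C1, since that charge builds on C1 when C7 is attacked. It expected C6-C1 to be the shorter forming bond at the transition state, and it expected C5-C7 to be the longer one. It judged that a strongly exothermic closure of so reactive a dipole should reach its transition state early. Both forming bonds should still be long at that point.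

Now let us go through the step itself, one question at a time.

As drawn, from left to right, this step is a 1,3-dipolar cycloaddition of a nitrile ylide to an alkyne.

Partner A is `[CH2-:6][N+:2]#[C:5]c1ccccc1`, which bears N2, C5 and C6, and partner B is `[CH:7]#[C:1]c1c(F)c(F)c(F)c(F)c1F`, which bears C1 and C7.

C5 carries the phenyl ring, and C1 carries the pentafluorophenyl ring. The drawn product holds a five-membered ring. Two bonds form, C5-C7 and C6-C1.

How many stages does the path have? The path has a single stage. Its saddle point has a single imaginary frequency of 246i cm-1. Look next at how that motion is shared between the two new bonds. Of the stretching of the two forming bonds in the imaginary mode, C5-C7 makes up 47%.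

Then come the distances, one bond at a time. The optimised structure has C5-C7 at 2.31 Å at the transition state. The forecast of 2.50 Å for C5-C7 came out 0.19 Å too long. The second new bond stands at C6-C1 at 2.75 Å. The forecast of 2.30 Å for C6-C1 came out 0.45 Å too short. For scale, the finished ring has C5-C7 at 1.47 Å at the product end of the path and C6-C1 at 1.52 Å.

Distances alone tell only part of the story, so turn to the electrons shared in each bond. Bond orders are Wiberg bond orders in the IAO basis and charges are IAO charges, at B3LYP-D3(BJ)/def2-SVP. The new bonds carry C5-C7 with a bond order of 0.24 at the transition state and C6-C1 with a bond order of 0.13. Within the alkyne and the ylide, the same structure shows C7-C1 with a bond order of 2.58 and C6-N2 with a bond order of 1.52. Those values can be put on a scale from one end of the path to the other. C5-C7 has made 22% of its change in bond order, and C6-C1 has made 13% of its change in bond order. On average the two forming bonds stand at 18% of their change in bond order, and the calculation assigns the structure a synchronicity of 0.75 at the transition state. The blind forecast that the transition state would be early holds: this is an early transition state.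

Now for the energies. Energies are given in electronic energy at ωB97M-V/def2-TZVP//B3LYP-D3(BJ)/def2-SVP in the gas phase, unless something else is named, and a barrier is counted from the separated molecules. Over the whole step, the calculation arrives at a reaction energy of -98.5 kcal/mol in electronic energy between the separate, relaxed molecules of the two sides at ωB97M-V/def2-TZVP//B3LYP-D3(BJ)/def2-SVP in the gas phase. For the separate molecules, the frontier orbitals can be paired in two ways. The gap from the HOMO of partner B to the LUMO of partner A at B3LYP-D3(BJ)/def2-SVP, 5.6 eV, is larger than the gap from the HOMO of partner A to the LUMO of partner B at B3LYP-D3(BJ)/def2-SVP, 3.6 eV.

That brings us to your first question, the height of the climb. The barrier in electronic energy above the separated molecules in the gas phase, always with the saddle point and the minima on both sides as optimised at B3LYP-D3(BJ)/def2-SVP, comes to 4.6 kcal/mol at M06-2X/6-311+G(d,p), 5.4 kcal/mol at ωB97X-D/6-311+G(d,p) and 5.8 kcal/mol at ωB97M-V/def2-TZVP. The blind forecast of 7.0 kcal/mol for the barrier in electronic energy above the separated molecules at ωB97M-V/def2-TZVP//B3LYP-D3(BJ)/def2-SVP in the gas phase came out 1.2 kcal/mol too high, which counts as a hit.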